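Which groups sit on the reacting atoms, and which atoms are these? From left to right the drawing reads `C[C:9](=O)[N:3](C)/[CH:1]=[N:8]/C1OCCO1>>C[C:9](=O)[N:8](C1OCCO1)/[CH:1]=[N:3]/C`. As drawn, from left to right, this step is a 1,3-shift of an acyl group between the two nitrogens of an amidine.

What does the reactant `C[C:9](=O)[N:3](C)/[CH:1]=[N:8]/C1OCCO1` carry at those atoms? N3 bears two carbon groups beside C1: the acetyl group, bonded through its carbonyl carbon C9, and a methyl group. C1 bears one hydrogen and stands between N3, joined by a single bond, and N8, joined by a double bond. N8 bears one group beside C1, a dioxolane ring. That ring has five members, and it is attached through the carbon that stands between its two oxygens.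

Which bonds change on the way to `C[C:9](=O)[N:8](C1OCCO1)/[CH:1]=[N:3]/C`? C9-N3 breaks and C9-N8 forms. N3-C1 rises to a double bond, and C1-N8 drops to a single bond. N8 now bears the acetyl group and the dioxolane ring, and N3 bears the methyl group as its one substituent beside C1.

On geometries from B3LYP-D3(BJ)/def2-SVP throughout: electronic energies in the gas phase, with barriers from the reactant at its lowest located minimum. The barrier of this step: 38.7 kcal/mol at B3LYP-D3(BJ)/def2-SVP; 40.3 kcal/mol at ωB97M-V/def2-TZVP; the move, +1.6 kcal/mol. The class's own record, 76 steps computed alike: a median move of +1.3 kcal/mol, eight of ten from +0.6 kcal/mol to +2.0 kcal/mol: this step lies inside that span. For a next step computed alike expect the barrier at ωB97M-V/def2-TZVP within 0.7 kcal/mol of its barrier at B3LYP-D3(BJ)/def2-SVP plus the class's median: the sum lay that near in eight of ten or more of the steps counted. This step's own barriers, 38.7 kcal/mol at B3LYP-D3(BJ)/def2-SVP and 40.3 kcal/mol at ωB97M-V/def2-TZVP, differ by 1.6 kcal/mol; once the median is added the distance is 0.3 kcal/mol (the sum: 40.0 kcal/mol): within the allowance. The 76 steps counted do not include this step.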